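A chlorinated phenyl ring and a methylsulfanyl group sit on the reacting carbons of the two molecules in `Clc1ccc([C:9]#[N+:6][S-:1])cc1.CS[C:8]#[CH:4]>>CS[c:8]1[c:9](-c2ccc(Cl)cc2)[n:6][s:1][cH:4]1`. The step drawn here, read from left to right, is a 1,3-dipolar cycloaddition of a nitrile sulfide to an alkyne. In the nitrile sulfide, C9 carries the aryl ring, with chlorine para to C9, and is triply bonded to N6, which bears a formal positive charge. N6 is also joined to S1, which bears a formal negative charge. The alkyne is terminal: C4 carries a hydrogen, and C8 carries the sulfur of the methylsulfanyl group. Two bonds form, C9-C8 and S1-C4. The aryl-bearing carbon of one molecule thereby joins the sulfur-bearing carbon of the other, and the negatively charged sulfur joins the hydrogen-bearing carbon. C9-N6 and C8-C4, each a triple bond in its reactant, become ring bonds of the product. The product has no formal charges and contains a five-membered ring of S1, N6, C9, C8 and C4, with the aryl ring and the methylsulfanyl group on adjacent carbons. No structure was relaxed in a solvent model: each such model acts on the gas-phase geometries as they are; every barrier here is an electronic energy at B3LYP-D3(BJ)/def2-SVP; as its zero a barrier has the separated molecules. In the gas phase this step's barrier is 5.7 kcal/mol; in a conductor-like polarizable continuum model of acetonitrile it is 8.3 kcal/mol, a shift of +2.6 kcal/mol with the change of medium. Taking the 413 counted steps of the class together, eight of ten shifts lie from +1.9 kcal/mol to +3.8 kcal/mol, around a median of +2.5 kcal/mol; this step belongs to those counted and lies within that span. As for a further step of this class, its barrier in the gas phase plus 2.5 kcal/mol stands for the one in the conductor-like model of acetonitrile; the margin on that is 1.3 kcal/mol, the farthest that the span runs from its median; the margin is on the shift alone, not on how true the continuum model is; with 1.3 kcal/mol of margin on 2.5 kcal/mol, eight cases of ten share the sign of the shift, while its size runs from +1.9 kcal/mol to +3.8 kcal/mol. Worked through for this step, 5.7 kcal/mol plus 2.5 kcal/mol equals 8.2 kcal/mol; the barrier computed in the conductor-like model of acetonitrile is 8.3 kcal/mol, so that 0.1 kcal/mol lies between the two, inside the margin; with nothing added the gap would be 2.6 kcal/mol.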